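`O=C1CC[N+:4](=[CH2:9])[N-:5]1.CC[C:1](C)=[CH2:6]>>CC[C@:1]1(C)[CH2:9][N:4]2CCC(=O)[N:5]2[CH2:6]1`

`O=C1CC[N+:4](=[CH2:9])[N-:5]1.COC[C:1](C)=[CH2:6]>>COC[C@@:1]1(C)[CH2:9][N:4]2CCC(=O)[N:5]2[CH2:6]1`

Each of the two reactions drawn here, read from left to right, is a 1,3-dipolar cycloaddition of an azomethine imine to an alkene.

The single change between the two structures is one group on C1 of the alkene: the ethyl member carries an ethyl group there, the methoxymethyl member a methoxymethyl group. In each alkene, C6 is a bare methylene end, and C1 also holds a methyl group. The partner is the same molecule in both reactions: a five-membered ring made of a carbonyl carbon, two methylene carbons and two bonded nitrogens. N5, next to the carbonyl, has the formal negative charge. N4 has the formal positive charge and a double bond out of the ring to the methylene carbon C9. Two bonds form: C9-C1 and N5-C6. No bond breaks as drawn; C9-N4 drops to a single bond, and C1-C6 drops to a single bond. The varied group stands directly on C1, an atom that gets a new bond. Its atom bonded to C1 is a methylene carbon, which bears a methyl in the ethyl group and an oxygen with a methyl on it in the methoxymethyl group. Each product is neutral, with two five-membered rings sharing the nitrogen-nitrogen bond. In both products, C1 is a ring carbon that still carries its methyl and the varied group.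

No structure is optimised anew for the other kind of energy: geometries and harmonic frequencies are those of B3LYP-D3(BJ)/def2-SVP; the level and the medium stay the same throughout: B3LYP-D3(BJ)/def2-SVP, in the gas phase; at 1.0 kcal/mol or less a gap counts as too close to call; both members' barriers are counted from the separated molecules; to get the zero-point-corrected energy, the harmonic vibrations' zero-point energy is added to the electronic energy.

The barriers in electronic energy are 9.7 kcal/mol for the ethyl member and 8.2 kcal/mol for the methoxymethyl member: the two lie 1.5 kcal/mol apart, and the methoxymethyl member has the lower barrier.

The ethyl member comes to a barrier of 11.2 kcal/mol in the zero-point-corrected energy, the methoxymethyl member to one of 9.8 kcal/mol: the two lie 1.4 kcal/mol apart, and the methoxymethyl member has the lower barrier.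

From electronic energy to the zero-point-corrected energy the ethyl member's barrier moves by +1.5 kcal/mol and the methoxymethyl member's by +1.6 kcal/mol; with its sign, as the methoxymethyl member's barrier less the ethyl member's, the gap reads -1.5 kcal/mol and then -1.4 kcal/mol: a move of 0.1 kcal/mol.

With 105 pairs of 134 reactions of this class counted, the sizes of the moves have these medians: 1.6 kcal/mol for a barrier, 0.2 kcal/mol for a gap; for eight of ten gaps the move is 0.5 kcal/mol or less; of the 79 pairs with a called gap in electronic energy the order is the same in the zero-point-corrected energy for 79, the other way round for none and too close to call for none; the class's count takes in this pair too.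

Should a further pair of this class come up, the gap in the zero-point-corrected energy is usually found within 0.5 kcal/mol of the gap in electronic energy; a barrier by itself moves by 1.6 kcal/mol in the median, at least twice as far as a gap (0.2 kcal/mol); these numbers leave aside how near the harmonic treatment comes to the truth.

With 0.1 kcal/mol, the move of this pair's gap lies within the allowance of 0.5 kcal/mol; and the order stands: the lower barrier is the methoxymethyl member's in electronic energy and in the zero-point-corrected energy.

How often such an estimate holds was counted on some computed cases of the class; for further cases it may hold less often.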